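Start with what is drawn, class. The reactant `O=[c:1]1[o:5][c:9](-c2ccc(-c3ncco3)cc2)[n:3][s:6]1` holds a five-membered ring of C1, O5, C9, N3 and S6. C1 carries an exocyclic oxygen as a carbonyl group, and it sits between O5 and S6. C9 sits between O5 and N3, and it carries the aryl group, a benzene ring that in turn bears an oxazole ring. Written out, the whole step is `O=[c:1]1[o:5][c:9](-c2ccc(-c3ncco3)cc2)[n:3][s:6]1>>O=[C:1]=[O:5].c1coc(-c2ccc([C:9]#[N+:3][S-:6])cc2)n1`. The step drawn here, read from left to right, is a loss of carbon dioxide from a 1,3,4-oxathiazol-2-one to a nitrile sulfide.

Which bonds go? Two ring bonds break, C9-O5 and S6-C1. On the right of the arrow, C1-O5 rises to a double bond, and C9-N3 stands as the triple bond of the nitrile sulfide.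

What would you predict from these structures alone? One would expect O5 to turn a lone pair into a second double bond to C1. The forecaster reasoned that loosening C9-O5 would let C9 build up nitrilium character. It reasoned that the aryl group on C9 could delocalize that character. S6-C1 should then let go as the carbon dioxide became linear. The forecaster expected a single concerted stage with C9-O5 clearly ahead of S6-C1, since it thought nothing in the open structure could be trapped as a minimum. The forecaster reasoned that the nitrile sulfide would be a reactive dipole and that the products should sit above the reactant in electronic energy, so it expected a late transition state. The forecaster judged the height of the barrier from the mix of a stable small molecule and a reactive dipole on the product side.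

Now walk the path with the calculation. To read what follows, note that energies are given in electronic energy at B3LYP-D3(BJ)/def2-SVP in the gas phase, unless something else is named, and a barrier is counted from the minimum at the reactant end of the path. The charges are IAO charges and the bond orders are of Wiberg's kind, in the IAO basis.

Keep your eye on C9-O5 and S6-C1. In the calculation, at 1% of the stretch of the path in which the bonds change the electronic energy at B3LYP-D3(BJ)/def2-SVP in the gas phase is 6.0 kcal/mol above the minimum at the reactant end of the path, with C9-O5 at 1.45 Å (bond order 0.96), S6-C1 at 1.85 Å (0.97).

Where does the transition state lie? The transition state comes at 48% of the stretch of the path in which the bonds change. The blind forecast that the transition state would be late holds: judged by how far the bond changes have come, the transition state is late.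

How high is the climb? The calculation gives a barrier in electronic energy above the minimum at the reactant end of the path at B3LYP-D3(BJ)/def2-SVP in the gas phase that comes to 33.8 kcal/mol, next to a barrier in electronic energy above the minimum at the reactant end of the path at ωB97M-V/def2-TZVP//B3LYP-D3(BJ)/def2-SVP in the gas phase that comes to 41.7 kcal/mol. On the height of the climb, the blind forecast of 32.0 kcal/mol for the barrier in electronic energy above the minimum at the reactant end of the path at B3LYP-D3(BJ)/def2-SVP in the gas phase was 1.8 kcal/mol too low, which counts as a hit.

Do the two ring bonds change together or one after the other? C9-O5 is half changed at 33% of the stretch of the path in which the bonds change, and S6-C1 is half changed at 48% of that stretch. C9-O5 is further along than S6-C1 at the transition state. The blind forecast that C9-O5 would change before S6-C1 along the path holds: along the path S6-C1 lags behind C9-O5. Taking the path as a whole, the forecast that the path would run in one stage holds: the path runs in one stage.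

Now look again at C9-O5 and S6-C1: at 50% of the stretch of the path in which the bonds change the electronic energy at B3LYP-D3(BJ)/def2-SVP in the gas phase is 33.8 kcal/mol above the minimum at the reactant end of the path, with C9-O5 at 2.06 Å (bond order 0.26), S6-C1 at 2.21 Å (0.50). The point at 50% of that stretch is not the path's end: its energy stands 25.5 kcal/mol above the minimum at the product end of the path. For the whole step the calculation finds a reaction energy in electronic energy between the minima at the two ends of the path at B3LYP-D3(BJ)/def2-SVP in the gas phase that comes to 8.3 kcal/mol. On the same geometries the more reliable ωB97M-V/def2-TZVP gives this step a reaction energy of +17.5 kcal/mol.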